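The step `C[C:9]1=[CH:6][C@H:1](Br)[O:5]1>>C[C:9](/[CH:6]=[CH:1]\Br)=[O:5]` starts from a four-membered ring of one oxygen and three carbons. C1 carries a bromine atom and a hydrogen, and its other two bonds run to O5 and C6, all four of them single. This carbon is the stereocentre of the reactant. Next to it stands C6, which carries one hydrogen and is joined to C9 by the double bond of the ring. C9 carries the methyl group and closes the ring through O5, an oxygen with two single bonds, one to C9 and one to C1. The drawn product holds the same atoms in an open chain: one molecule becomes one molecule, and nothing enters or leaves. The methyl group stays on C9, now the carbon of a ketone, and the bromine stays on C1, now one end of a carbon-carbon double bond. What has to change? O5 and C1 are bonded on the left of the arrow and unbonded on the right, so O5-C1 breaks. No other pair of atoms gains or loses a bond, and the chain O5, C9, C6, C1 keeps its sequence. The remaining changes are changes of order, and the one double bond of the reactant gives way to two double bonds in the product, separated by a single bond. C1 ends with three bonded neighbours and is a stereocentre no longer, and the product is drawn with the bromine and C9 on the same side of C6-C1. How high a barrier separates these two structures?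

Energies are electronic, at B3LYP-D3(BJ)/def2-SVP; the barrier is counted from the minimum at the reactant end of the path; each number in a solvent rests on single points at the gas-phase geometries and is set against the gas phase; 0.5 kcal/mol or less counts as about the same. The calculation gives a barrier of 31.2 kcal/mol in the gas phase for this ring opening. The conductor-like model lowers the barrier by 0.8 kcal/mol in acetonitrile and lowers it by 0.4 kcal/mol in toluene: the second counts as about the same as in the gas phase. SMD lowers the barrier by 0.3 kcal/mol in acetonitrile and leaves it unchanged to the tenth of a kcal/mol in toluene: both count as about the same as in the gas phase. The conductor-like model and SMD lie within 0.5 kcal/mol of each other in the barrier, for each solvent. Charges are IAO charges. The labelled atoms are the four ring atoms as drawn, namely C1 with the bromine, C6 with its hydrogen, C9 with the methyl group, and the oxygen O5; at these atoms O5-C1 breaks, O5-C9 and C6-C1 each rise to a double bond, and C9-C6 drops to a single bond. Signs aside, the labelled atoms bear 0.12 e more charge at the transition state than at the reactant end of the path. Of every 100 steps computed alike whose labelled atoms bear over 0.10 e more charge, signs aside, at the transition state, acetonitrile in the conductor-like model lowers the barrier in 64, leaves it about the same in 21 and raises it in 15: this step is one of the 64 with the lower barrier; in SMD acetonitrile leaves this step's barrier about the same.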